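Question: in the reaction `Clc1ccc(/[CH:3]=[S+:2]/[O-:6])cc1.Br[C:7]#[CH:5]>>Clc1ccc([C@H:3]2[S:2][O:6][C:7](Br)=[CH:5]2)cc1`, which bonds change between the labelled atoms, and what barrier does the step carry?

Two bonds have to be made, C3-C5 and O6-C7, and no bond has to be broken outright: C3-S2 drops to a single bond, and C5-C7, drawn as a triple bond on the left, is drawn as a double bond on the right. O6-S2 is drawn as a single bond on both sides. As drawn, from left to right, this step is a 1,3-dipolar cycloaddition of a sulfine (a thiocarbonyl oxide) to an alkyne.

The sulfine is `[O-:6]/[S+:2]=[CH:3]/c1ccc(Cl)cc1`. Its three reacting atoms run C3, S2, O6, with the formal positive charge on S2 and the formal negative charge on O6. C3 carries one hydrogen and a benzene ring, and that ring holds a chlorine atom para to C3. The alkyne is `[CH:5]#[C:7]Br`, bromoethyne, in which C7 bears the bromine atom and C5 bears the hydrogen. The drawing assigns the two ends of the alkyne: C5, the end with the hydrogen, is joined to C3, and C7, the end with the bromine, is joined to O6.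

The product `Clc1ccc([C@@H:3]2[CH:5]=[C:7](Br)[O:6][S:2]2)cc1` contains a new five-membered ring of C3, S2, O6, C7 and C5, and it has no formal charges. C3 is now a stereocentre, drawn in one configuration, and bears its hydrogen, the chlorinated benzene ring, S2 and C5. S2 has two neighbours, C3 and O6. C7 bears the bromine atom and O6, and C5 bears its hydrogen and C3.

Both barriers are electronic energies in the gas phase, counted from the separated molecules, on geometries from B3LYP-D3(BJ)/def2-SVP. 10.8 kcal/mol at B3LYP-D3(BJ)/def2-SVP, 17.0 kcal/mol at B3LYP-D3(BJ)/def2-TZVP: this step's barrier moves by +6.2 kcal/mol between the two. That move has a median of +8.2 kcal/mol in its class (511 steps computed alike) and runs from +6.9 kcal/mol to +9.8 kcal/mol in eight of ten: this step lies under the lower end of that span. Add the class's median to a barrier at B3LYP-D3(BJ)/def2-SVP: in eight of ten or more of these steps the sum lay within 1.6 kcal/mol of the barrier at B3LYP-D3(BJ)/def2-TZVP; on a next step of the class allow for as much. On this step itself 10.8 kcal/mol with the median added gives 19.0 kcal/mol, 2.0 kcal/mol from the 17.0 kcal/mol at B3LYP-D3(BJ)/def2-TZVP: outside that allowance.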